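`N[CH:2]([N:5]=[O:3])[C:1](=O)O`

On one carbon, C2, the reactant carries an amino group, a nitroso group and a carboxylic acid group: `N[CH:2]([N:5]=[O:3])[C:1](=O)O>>N/[CH:2]=[N+:5](\[O-:3])[C:1](=O)O`. The steps of one class all share one pattern of changing bonds between the same elements; in this step a carbon-nitrogen bond forms, a carbon-carbon bond breaks, a carbon-nitrogen single bond becomes a double bond and a nitrogen-oxygen double bond becomes a single bond; the members are steps that start from one molecule, taken from a public data set and computed anew. The sorting looks at the changing bonds and at which of them share an atom, at nothing beyond in the molecule; the members hold up to 8 non-hydrogen atoms. C2 also holds a hydrogen, and it is the one atom bonded to all three groups. The nitroso group is attached through N5, which has a double bond to O3 and a single bond to C2. C1 is the carboxylic acid carbon, with its carbonyl oxygen and hydroxyl group, and its sole link to the rest of the molecule is C2-C1. The reactant is neutral and is drawn with no formal charges. In the step, C2-C1 breaks and C1-N5 forms, so the carboxylic acid group is bonded to N5 in the product. N5-O3 drops to a single bond, and C2-N5 rises to a double bond. In the product, N5 has three neighbours, C2, C1 and O3, and bears a formal positive charge, while O3 bears a formal negative charge; C2 bears the amino group and its hydrogen at one end of the new double bond. At the saddle point, three of the four labelled atoms form a ring, and the fourth labelled atom lies outside it. In this class one molecule passes through the saddle point; level, geometries and harmonic frequencies: B3LYP-D3(BJ)/def2-SVP, gas phase; both barriers count from the minimum at the reactant end of the path. The energy that vibrations keep at absolute zero, the zero-point energy, differs between starting point and saddle point: that difference is added to the electronic barrier. -1.1 kcal/mol: that is the correction of this step, whose barrier is 25.0 kcal/mol in electronic energy and 23.9 kcal/mol with zero-point energy. Four in five of 31 counted steps of the class show a correction from -2.4 kcal/mol to -1.0 kcal/mol, median -1.7 kcal/mol; this step's correction lies inside that range. The rule to carry over: electronic barrier less 1.7 kcal/mol gives the barrier with zero-point energy, within 0.7 kcal/mol for at least four in five counted steps. Tried on this step: 25.0 kcal/mol with 1.7 kcal/mol taken off comes to 23.3 kcal/mol; the calculation gives 23.9 kcal/mol: 0.6 kcal/mol off, inside the margin.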